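`CCC/[C:9](C)=[S+:4]/[O-:6].C[C:2]#[C:1]C(F)F`

Start with what sits on the reacting atoms, the way you would on a notebook page. On one partner, C9 carries a methyl group and a propyl group and is double-bonded to S4. S4 holds a formal plus charge and is bonded to O6, which holds a formal minus charge. On the other partner, C2 carries a methyl group and C1 carries a difluoromethyl group, and the triple bond C2-C1 lies between them. The carbon of the difluoromethyl group holds two fluorines and one hydrogen.

The whole step as drawn is `CCC/[C:9](C)=[S+:4]/[O-:6].C[C:2]#[C:1]C(F)F>>CCC[C@@:9]1(C)[S:4][O:6][C:1](C(F)F)=[C:2]1C`.

As drawn, from left to right, this step is a 1,3-dipolar cycloaddition of a sulfine (a thiocarbonyl oxide) to an alkyne.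

Now count what the drawing demands. Two bonds form: C9-C2 and O6-C1. As drawn, the carbon with the methyl group goes to C9, and the carbon with the difluoromethyl group goes to oxygen. The product holds a five-membered ring. Going round it from C9, the atoms are S4, O6, C1 and C2, and C2 is bonded back to C9. C9-S4 drops to a single bond. C2-C1 is a triple bond on the left of the arrow and a double bond on the right. The formal charges on S4 and O6 are gone from the drawn product. C9 ends up with four different neighbours: the methyl group, the propyl group, S4 and C2. The second methyl group stays on C2, and the difluoromethyl group stays on C1.

What the drawing leaves open is the energy and the timing. How high is the barrier to this ring? Where on the path does the transition state lie? At what point is each new bond half changed? And does the path run in one stage or in several?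

For the numbers that follow, energies are given in electronic energy at B3LYP-D3(BJ)/def2-SVP in the gas phase, unless something else is named, and a barrier is counted from the complex of the two partners. Likewise, charges are IAO charges and bond orders are Wiberg bond orders in the IAO basis.

The thing to watch along the path is the pair of gaps that have to become bonds, carbon to carbon and oxygen to carbon. Look at those two gaps on the climb: in the calculation, at 26% of the stretch of the path in which the bonds change the electronic energy at B3LYP-D3(BJ)/def2-SVP in the gas phase is 21.2 kcal/mol above the complex of the two partners, with C9-C2 at 2.46 Å (bond order 0.17), O6-C1 at 2.22 Å (0.18).

Next comes the top of the climb, and the height is the number a chemist planning this ring asks for. The calculation gives a barrier of 23.2 kcal/mol in electronic energy above the complex of the two partners at B3LYP-D3(BJ)/def2-SVP in the gas phase, and beside it stands a barrier of 28.8 kcal/mol in electronic energy above the complex of the two partners at ωB97M-V/def2-TZVP//B3LYP-D3(BJ)/def2-SVP in the gas phase.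

And where does that top lie? The transition state comes at 39% of the stretch of the path in which the bonds change. Judged by how far the bond changes have come, the transition state is early.

How many stages are there on the way through? The path has a single stage.

Each new bond can now be asked the same question: at what point is it half changed? C9-C2 is half changed at 51% of the stretch of the path in which the bonds change. O6-C1 is half changed at 54% of that stretch.

Once more the two gaps are the thing to look at, now on the descending side of the saddle point. On that side, at 52% of the stretch of the path in which the bonds change the electronic energy at B3LYP-D3(BJ)/def2-SVP in the gas phase is 20.3 kcal/mol above the complex of the two partners, with C9-C2 at 2.14 Å (bond order 0.50), O6-C1 at 1.94 Å (0.49).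

The point at 52% of that stretch is not the path's end: its energy stands 70.2 kcal/mol above the minimum at the product end of the path. Over the whole path the calculation finds a reaction energy in electronic energy between the minima at the two ends of the path at B3LYP-D3(BJ)/def2-SVP in the gas phase that comes to -49.9 kcal/mol. The def2-SVP basis is too small for the bonds of oxidised sulfur. This step's reaction energy is better taken from ωB97M-V/def2-TZVP, which on the same geometries gives -42.9 kcal/mol.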